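I start from what is drawn. The reactant is `C/C(O)=C(\C)CNC=O`, and with its labels it reads `C/[C:2](O)=[C:8](\C)C[NH:6][CH:9]=O`. C2 bears the hydroxyl group and a methyl group. C8 bears a methyl group and the methylene group that runs on to N6. N6 carries the formyl carbon, C9. The product is `C[C@:2](O)([CH:9]=O)[C@:8]1(C)C[NH:6]1`.

I go through the bonds one at a time. C9 sits on N6 in the reactant and on C2 in the product. That means N6-C9 breaks. It also means C2-C9 forms. N6 then needs a new partner, and the drawing gives it C8: N6-C8 forms. C8, the methylene carbon and N6 now make a ring of three atoms in the product. C2-C8 drops to a single bond. At the saddle point the reacting atoms C2, C8, N6 and C9 form a ring of four atoms. I commit to that reading: the formyl group moves from nitrogen to carbon, and nitrogen closes onto the neighbouring carbon.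

How high is the barrier for such an event? Nothing on this molecule is at hand yet, and a number is wanted. I turn to relatives that change the same bonds. By what do they count as relatives, and how many are there?

The class is defined by the bonds that form, break and change their bond order (C2-C9 and N6-C8 form, N6-C9 breaks, and C2-C8 changes its bond order), by one reactant molecule and by the RGD1 data set, computed anew at B3LYP-D3(BJ)/def2-SVP; nothing else is shared by rule. The numbers of the class are counted over the 32 reactions of this class from the RGD1 data set that we have computed anew, each with a path of our own that joins its two ends.

Before I quote an energy I fix the convention: barriers are counted from the minimum at the reactant end of the path; unless something else is named they are given in electronic energy, in the gas phase, at ωB97M-V/def2-TZVP//B3LYP-D3(BJ)/def2-SVP. The anchor I take from the card is a median barrier of the class of 79.4 kcal/mol in electronic energy above the minimum at the reactant end of the path. Toward the bottom of the spread stands a 10th-percentile barrier of the class of 65.1 kcal/mol. The energy change from end to end is also counted there, as a median reaction energy of the class of 41.6 kcal/mol in electronic energy.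

Now the estimate for my own case. Here the class card's estimate of 79.5 kcal/mol for the barrier in electronic energy above the minimum at the reactant end of the path at ωB97M-V/def2-TZVP//B3LYP-D3(BJ)/def2-SVP in the gas phase, made without this reaction, came out 14.6 kcal/mol too high. How good is this way of estimating over the whole set? The test gives a mean absolute error of 11.9 kcal/mol for the card's own estimate of the barrier in electronic energy (the median of the other members), each member left out in turn.

Next, this molecule's own energies. The path through the four-atom ring has a 64.9 kcal/mol barrier in electronic energy above the minimum at the reactant end of the path at ωB97M-V/def2-TZVP//B3LYP-D3(BJ)/def2-SVP in the gas phase. From reactant minimum to product minimum I find a reaction energy of 21.4 kcal/mol in electronic energy between the minima at the two ends of the path at ωB97M-V/def2-TZVP//B3LYP-D3(BJ)/def2-SVP in the gas phase.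

The lengths remain. What do the relatives show for the bond from nitrogen to C8? Their saddle points have a median N6-C8 length of 1.89 Å at the transition states of the class and a 90th-percentile N6-C8 length of 2.05 Å. For the new carbon-carbon bond they have a 10th-percentile C2-C9 length of 1.51 Å. I take the card's estimates bond by bond. For the carbon-carbon bond, the class card's estimate of 1.62 Å for C2-C9 at the transition state, made without this reaction, came out 0.12 Å too short. For the ring-closing bond, the class card's estimate of 1.90 Å for N6-C8 at the transition state, made without this reaction, came out 0.01 Å too long. For the bond that breaks, the class card's estimate of 1.66 Å for N6-C9 at the transition state, made without this reaction, came out 0.12 Å too long. The optimised saddle point itself has C2-C9 at 1.74 Å and N6-C8 at 1.89 Å and N6-C9 at 1.54 Å at the transition state.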